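`CC(C)O[C:9](=[O:2])[CH:7]=[C:6]=[O:1].C[C:5]#[CH:4]>>CC(C)O[c:9]1[o:2][c:5](C)[cH:4][c:6](=[O:1])[cH:7]1`

`CC(C)O[C:9](=[O:2])[CH:7]=[C:6]=[O:1].CO[C:5]#[CH:4]>>CO[c:5]1[o:2][c:9](OC(C)C)[cH:7][c:6](=[O:1])[cH:4]1`

The two reactions shown share their class: either one, taken from left to right as drawn, is a [4+2] cycloaddition of an alpha-oxoketene with an alkyne to a 4H-pyran-4-one.

Both members have the same alpha-oxoketene on the left, `CC(C)O[C:9](=[O:2])[CH:7]=[C:6]=[O:1]`: the chain O2, C9, C7, C6, O1, with the isopropoxy group on C9. Beside it stands a terminal alkyne, with C4 as its hydrogen-bearing end and C5 as its substituted end: `C[C:5]#[CH:4]` in the methyl member, `CO[C:5]#[CH:4]` in the methoxy member. The right-hand side of each member is one molecule with a six-membered ring: `CC(C)O[c:9]1[o:2][c:5](C)[cH:4][c:6](=[O:1])[cH:7]1` and `CO[c:5]1[o:2][c:9](OC(C)C)[cH:7][c:6](=[O:1])[cH:4]1`. That ring runs O2, C5, C4, C6, C7, C9 and back to O2.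

Two bonds are new on the right, in both members: O2-C5 forms and C6-C4 forms. No bond breaks. O2-C9 drops to a single bond, C7-C6 drops to a single bond, the triple bond C5-C4 drops to a double bond, and C9-C7 rises to a double bond.

The one changed group is the substituent on C5: a methyl group in the methyl member, a methoxy group, attached through its oxygen, in the methoxy member. On the left it sits directly on an alkyne carbon whose bonds change. On the right it sits on that same atom, C5, now a ring atom bonded to O2 and C4. C4, with its new bond to C6, is next to that atom.

The four reaction energies are electronic energies, computed at B3LYP-D3(BJ)/def2-SVP; the four numbers rest on the structures optimised in the gas phase; two reaction energies within 1.0 kcal/mol of each other are too close to call; otherwise the more negative one is named as the lower; either member's reaction energy is a difference between the separate, relaxed molecules of the two sides: right-hand side less left-hand side.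

In the gas phase, -49.2 kcal/mol is computed as the reaction energy of the methyl member, -60.1 kcal/mol as that of the methoxy member; the two differ by 10.9 kcal/mol, with the methoxy member the lower.

Taken in a conductor-like polarizable continuum model of toluene, the reaction energy is -49.8 kcal/mol in the methyl member's case and -60.7 kcal/mol in the methoxy member's; the methoxy member's reaction energy is the lower of the two, by 10.9 kcal/mol.

The difference, the methoxy member's reaction energy less the methyl member's, is what a formal exchange would cost or give: the methoxy member's reaction forwards together with the methyl member's backwards.

The methyl member's reaction energy shifts by -0.6 kcal/mol between the gas phase and the conductor-like model of toluene; the methoxy member's shifts by -0.6 kcal/mol: the difference stays at -10.9 kcal/mol, the same to the tenth.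

Within the class (333 counted pairs from 229 reactions), a pair's difference changes by a median of 0.2 kcal/mol, against 0.6 kcal/mol for a reaction energy alone, both as sizes; in eight pairs out of ten the change is 0.5 kcal/mol or less; a lower member can be named in the gas phase in 217 pairs: in the conductor-like model of toluene the same member is lower in 207, the other in none, and the call is too close in 10; this pair was itself counted.

Looking ahead to the next pair of this class, carry the difference in the gas phase over unchanged; eight times out of ten the difference in the conductor-like model of toluene lies within 0.5 kcal/mol of that; the ranking is kept in 207 of 217 ranked pairs; for a single reaction energy the median shift is 0.6 kcal/mol, two times the difference's 0.2 kcal/mol or more; the accuracy of the continuum model is not what these counts test.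

In this pair the difference is the same to the tenth at both settings, within the rule's 0.5 kcal/mol; the methoxy member stays the lower member, in the gas phase and in the conductor-like model of toluene.

How often such an estimate holds was counted on some computed cases of the class; for further cases it may hold less often.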